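Exam question: for the step `CO[Si:6]C.CC(C)(C)[SiH3:3]>>CO[Si@H:6](C)[SiH2:3]C(C)(C)C`, say which bonds change, where the transition state lies and how high the barrier is.

Si6 carries a methoxy group through its oxygen and a methyl group, and as drawn these two groups are all it bears. Si3 carries a tert-butyl group and three hydrogens, one of them H3. The carbon attached to Si3 holds three methyl groups and no hydrogen. On the product side Si6 bears four groups: the methoxy group, the methyl group, the former H3 and Si3. Si3 also bears four, having exchanged H3 for Si6, and it keeps its tert-butyl group and its two remaining hydrogens. The product is drawn with one configuration at Si6, which has become a stereocentre. Neither side contains a ring.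

Reading the two sides against each other gives the changes: Si6-Si3 forms, Si6-H3 forms, and Si3-H3 breaks. H3 thus moves from Si3 to Si6, and the two silicon atoms end up directly joined. Three distances describe the step, one for each changing bond, and each of these bonds has its bond order.

As drawn, from left to right, this step is an insertion of a silylene into the Si-H bond of a hydrosilane.

The path runs in one stage. The setting, unless another is named: electronic energy, B3LYP-D3(BJ)/def2-SVP, the gas phase, with a barrier measured from the complex of the two partners. By bond order is meant the Wiberg bond order in the IAO basis, by charge the IAO charge.

Take the three atoms Si6, Si3 and H3 on the way up, and read the two bonds at Si6 beside Si3-H3: at 49% of the stretch of the path in which the bonds change, the electronic energy at B3LYP-D3(BJ)/def2-SVP in the gas phase is 8.9 kcal/mol above the complex of the two partners, with Si6-Si3 at 2.60 Å (bond order 0.38), Si6-H3 at 1.92 Å (0.30), Si3-H3 at 1.56 Å (0.64).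

Where on this stretch does the transition state lie? The transition state is reached at 67% of the stretch of the path in which the bonds change.

How far have the three changing bonds come at that point? At the transition state the three forming and breaking bonds stand, on average, at 55% of their change in bond order; under 40% counts as early and over 60% as late, so it is central; the per cent of the stretch measures something else, the place on the way.

How high is the saddle point? The calculation finds an 11.2 kcal/mol barrier at B3LYP-D3(BJ)/def2-SVP in the gas phase, in electronic energy, above the complex of the two partners. Beside it stands a 9.0 kcal/mol barrier at ωB97M-V/def2-TZVP//B3LYP-D3(BJ)/def2-SVP in the gas phase, in electronic energy, above the complex of the two partners.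

Past the saddle point, look again at Si6, Si3 and H3: at 98% of the stretch of the path in which the bonds change, the electronic energy at B3LYP-D3(BJ)/def2-SVP in the gas phase is 1.4 kcal/mol below the complex of the two partners, with Si6-Si3 at 2.31 Å (bond order 0.93), Si6-H3 at 1.56 Å (0.83), Si3-H3 at 2.31 Å (0.06).

From the point at 98% of that stretch the energy has 34.9 kcal/mol yet to fall to the minimum at the product end of the path. For the whole step the calculation gives a reaction energy of -36.3 kcal/mol at B3LYP-D3(BJ)/def2-SVP in the gas phase, in electronic energy, between the minima at the two ends of the path.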